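Two molecules start all four paths: the diene `CCS/[CH:7]=[CH:6]/[CH:5]=[CH2:9]`, with its ethylsulfanyl group on C7, and the aldehyde `CC(=O)OC[CH:4]=[O:2]`, with its acetoxymethyl group on C4. The terminal carbons C7 and C9 of the diene must bond to the two atoms of the carbonyl group, C4 and O2, and this can happen in two pairings. The ortho pairing is drawn as `CCS/[CH:7]=[CH:6]/[CH:5]=[CH2:9].CC(=O)OC[CH:4]=[O:2]>>CCS[C@@H:7]1[CH:6]=[CH:5][CH2:9][O:2][C@@H:4]1COC(C)=O`: C7-C4 forms and C9-O2 forms. The meta pairing is drawn as `CCS/[CH:7]=[CH:6]/[CH:5]=[CH2:9].CC(=O)OC[CH:4]=[O:2]>>CCS[C@H:7]1[CH:6]=[CH:5][CH2:9][C@@H:4](COC(C)=O)[O:2]1`: C9-C4 forms and C7-O2 forms. Each pairing goes by two names, endo and exo, which gives four paths: endo ortho, endo meta, exo meta and exo ortho. The bonds within a pairing are identical, and the products differ in configuration as drawn: `CCS[C@@H:7]1[CH:6]=[CH:5][CH2:9][O:2][C@@H:4]1COC(C)=O` and `CCS[C@H:7]1[CH:6]=[CH:5][CH2:9][O:2][C@@H:4]1COC(C)=O` at C7 for the ortho pairing, `CCS[C@H:7]1[CH:6]=[CH:5][CH2:9][C@@H:4](COC(C)=O)[O:2]1` and `CCS[C@H:7]1[CH:6]=[CH:5][CH2:9][C@H:4](COC(C)=O)[O:2]1` at C4 for the meta pairing. Whatever the path, C6-C5 rises to a double bond, while C7-C6, C5-C9 and C4-O2 each drops to a single bond, and the reacting atoms form a ring of six atoms at the transition state. What stays open is this: how far have the two new bonds come on each path, how high is each barrier, and does the pairing or the name separate the paths? Progress is counted in bond order, and bond orders are Wiberg bond orders in the IAO basis, at B3LYP-D3(BJ)/def2-SVP. Bond lengths come from the optimised geometries, starting with C7-C4 at 2.08 Å and C9-O2 at 1.93 Å at the transition state of the endo ortho path, and the two forming bonds have made 45% of their change in bond order on average. Next comes C9-C4 at 1.89 Å and C7-O2 at 2.34 Å at the transition state of the endo meta path, and the two forming bonds have made 37% of their change in bond order on average. Then the calculation has C9-C4 at 1.90 Å and C7-O2 at 2.30 Å at the transition state of the exo meta path, and the two forming bonds have made 40% of their change in bond order on average. The fourth geometry has C7-C4 at 2.14 Å and C9-O2 at 1.94 Å at the transition state of the exo ortho path, and the two forming bonds have made 43% of their change in bond order on average. With the geometries set out, the energies come next. Unless something else is named, barriers are counted from the separated molecules and given in electronic energy, in the gas phase, at ωB97M-V/def2-TZVP//B3LYP-D3(BJ)/def2-SVP. In rising order of the barrier in electronic energy above the separated molecules at ωB97M-V/def2-TZVP//B3LYP-D3(BJ)/def2-SVP in the gas phase: the endo meta path, 17.8 kcal/mol, and the exo meta path, 18.6 kcal/mol, about the same; the endo ortho path, 24.3 kcal/mol; the exo ortho path, 28.1 kcal/mol. For the two meta paths, the barrier in electronic energy above the separated molecules at ωB97M-V/def2-TZVP//B3LYP-D3(BJ)/def2-SVP in the gas phase of the endo meta path and that of the exo meta path lie 0.8 kcal/mol apart, which counts as about the same. The endo meta path and the exo meta path lie too close to name a winner. Between the two endo paths, the barrier in electronic energy above the separated molecules at ωB97M-V/def2-TZVP//B3LYP-D3(BJ)/def2-SVP in the gas phase of the endo meta path lies 6.5 kcal/mol below that of the endo ortho path. Between endo meta and exo ortho, the barrier in electronic energy above the separated molecules at ωB97M-V/def2-TZVP//B3LYP-D3(BJ)/def2-SVP in the gas phase of the endo meta path lies 10.3 kcal/mol below that of the exo ortho path. The spread over the series comes to a range of 10.3 kcal/mol between the lowest and the highest value of the barrier in electronic energy above the separated molecules at ωB97M-V/def2-TZVP//B3LYP-D3(BJ)/def2-SVP in the gas phase in the series. What then sets the four transition states apart? How evenly do the two new bonds grow at each transition state? In rising order of the synchronicity at the transition state: the endo meta path, 0.53, and the exo meta path, 0.57, about the same; the endo ortho path, 0.96, and the exo ortho path, 0.99, about the same. Bond by bond, C9-C4 is further along than C7-O2 at the transition state of the endo meta path, and at the transition state of the exo meta path, C9-C4 is further along than C7-O2. C7-C4 and C9-O2 are about equally far along at the transition state of the exo ortho path. Where does each transition state stand on its path? Starting from the endo paths, the transition state of the endo ortho path is central, and the transition state of the endo meta path is early. For the exo paths, the transition state of the exo meta path is early, and the transition state of the exo ortho path is central. The products come next, with their own energies. In rising order of the reaction energy in electronic energy between the separate, relaxed molecules of the two sides at ωB97M-V/def2-TZVP//B3LYP-D3(BJ)/def2-SVP in the gas phase: the exo meta path, -30.9 kcal/mol; the endo meta path, -28.2 kcal/mol, and the endo ortho path, -27.6 kcal/mol, about the same; the exo ortho path, -26.0 kcal/mol. Does the reaction energy go along with the barrier here? Among the four paths, in every pair that differs in both, the lower barrier in electronic energy above the separated molecules at ωB97M-V/def2-TZVP//B3LYP-D3(BJ)/def2-SVP in the gas phase goes with the lower reaction energy between the separate, relaxed molecules of the two sides; in one further pair the barrier differs though the reaction energy does not.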